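Which bonds have to be made and broken, atom by atom, in `O=c1o[cH:1][cH:2][cH:7][cH:8]1.C[C:9](c1ccc(F)cc1)=[CH2:3]>>C[C@@:9]1(c2ccc(F)cc2)[C@H:8]2C(=O)O[C@H:1]([CH:2]=[CH:7]2)[CH2:3]1`?

As drawn, from left to right, this step is a Diels-Alder reaction of a 2-pyrone with an alkene.

Two bonds form: C8-C9 and C1-C3. No bond breaks. The double bond C9-C3 drops to a single bond. Draw the ring on the left with localised bonds, and C1 and C2 share a double bond, as do C7 and C8, with a single bond between C2 and C7. C2-C1 drops to a single bond, C8-C7 drops to a single bond, and C7-C2 rises to a double bond.

Two molecules stand on the left. One is a six-membered ring of five carbons and one oxygen, with a carbonyl group on the carbon next to the ring oxygen. C1 is bonded to the ring oxygen and one hydrogen, and C8 is bonded to the carbonyl carbon and one hydrogen. The other is an alkene: C3 is a methylene end, and C9 carries a methyl group and a phenyl ring with fluorine at the para position.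

One molecule stands on the right, a bridged bicycle. C1 and C8 are its bridgeheads, joined by three bridges of two atoms each: C2 and C7; C3 and C9; and the ring oxygen with the carbonyl carbon. C9 now has four carbon neighbours. The drawing of the product specifies the configuration at C1, C8 and C9.

Reaction energies are differences between the separate, relaxed molecules of the two sides; electronic energies in the gas phase are used throughout; the two levels differ in how the energy is computed, not in the structures: the geometries are those of B3LYP-D3(BJ)/def2-SVP.

From B3LYP/def2-SVP to B3LYP-D3(BJ)/def2-SVP this step's reaction energy goes from -9.3 kcal/mol to -20.9 kcal/mol; the shift is -11.6 kcal/mol.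

In this class, with 317 steps counted, shifts run from -12.2 kcal/mol to -8.8 kcal/mol in eight cases of ten, with a median of -10.4 kcal/mol; among those counted, this step lies inside that span.

For a further step of this class, the estimate of the reaction energy at B3LYP-D3(BJ)/def2-SVP is the value at B3LYP/def2-SVP less 10.4 kcal/mol, with a margin of 1.8 kcal/mol, that span's farthest reach from its median; that margin is on the change of level alone.

This step by the rule: -9.3 kcal/mol less 10.4 kcal/mol comes to -19.7 kcal/mol; the calculation at B3LYP-D3(BJ)/def2-SVP has -20.9 kcal/mol, 1.2 kcal/mol away, inside the margin.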